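Before any energy, what does the drawing itself settle? The reaction of the methoxymethyl member is `[CH2:1]=[N+:4]=[N-:6].COC[C:3]#[CH:5]>>COC[C:3]1=[CH:5][CH2:1][N:4]=[N:6]1`, and that of the ethoxy member is `[CH2:1]=[N+:4]=[N-:6].CCO[C:3]#[CH:5]>>CCO[C:3]1=[CH:5][CH2:1][N:4]=[N:6]1`. Both start from diazomethane, `[CH2:1]=[N+:4]=[N-:6]`, and a terminal alkyne, `[CH:5]#[C:3]COC` in one case and `[CH:5]#[C:3]OCC` in the other. C1-C5 forms, N6-C3 forms, and a ring of five atoms closes. The one change sits on C3, an atom that gains a bond. In the ethoxy member an oxygen stands directly on C3. In the methoxymethyl member a saturated carbon stands on C3, and the oxygen is bound to that carbon.

What should such a change do? The forecaster reasoned that the ethoxy oxygen would share a lone pair with the triple bond and raise the empty orbital of the alkyne. The forecaster thought this would weaken the donation from the dipole into that orbital. It expected a mismatch in the bond from N6 to the oxygen-bearing C3. The forecaster argued that the methoxymethyl oxygen could not conjugate across the saturated carbon and that this alkyne would behave like a simple alkyl acetylene. The forecaster expected the methoxymethyl member to have the lower barrier and named a size for the gap.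

The setting, unless another is named: electronic energy, ωB97M-V/def2-TZVP//B3LYP-D3(BJ)/def2-SVP, the gas phase, with a barrier measured from the separated molecules. On the order of the two computed barriers, the blind forecast that the methoxymethyl member would have the lower barrier holds: the barrier in electronic energy above the separated molecules at ωB97M-V/def2-TZVP//B3LYP-D3(BJ)/def2-SVP in the gas phase for the methoxymethyl member, 14.7 kcal/mol, is lower than that for the ethoxy member, 18.2 kcal/mol. The blind forecast of 3.0 kcal/mol for the gap by which the methoxymethyl member would lie below the other, both barriers taken in electronic energy above the separated molecules at ωB97M-V/def2-TZVP//B3LYP-D3(BJ)/def2-SVP in the gas phase, came out 0.5 kcal/mol too small, which counts as a hit. In the calculation, the barrier in electronic energy above the separated molecules at ωB97M-V/def2-TZVP//B3LYP-D3(BJ)/def2-SVP in the gas phase of the ethoxy member lies 3.5 kcal/mol above that of the methoxymethyl member. Does this order hang on one method? The barrier in electronic energy above the separated molecules at B3LYP-D3(BJ)/def2-SVP in the gas phase for the methoxymethyl member, 11.3 kcal/mol, is lower than that for the ethoxy member, 14.0 kcal/mol.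

What, then, has to be known about the saddle points? The group stands on C3. The bond to ask about next is N6-C3. N6-C3 at the transition state of the methoxymethyl member, 2.40 Å, is shorter than that bond at the transition state of the ethoxy member, 2.51 Å. To ask how far the bonds have come, a scale is needed: the bond orders are of Wiberg's kind, in the IAO basis, at B3LYP-D3(BJ)/def2-SVP. The other new bond is C1-C5, and beside it stand progress and evenness. The two members are about the same in the C1-C5 distance, the mean share of their change in bond order that the two forming bonds have made and the synchronicity, all at the transition state. As for the place of the saddle point along the path, the transition state is early in both members.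

Where does the step end? The reaction energy in electronic energy between the separate, relaxed molecules of the two sides at ωB97M-V/def2-TZVP//B3LYP-D3(BJ)/def2-SVP in the gas phase for the ethoxy member, -66.0 kcal/mol, is lower than that for the methoxymethyl member, -58.9 kcal/mol.

Does the barrier go along with the N6-C3 distance here?

In this pair the lower barrier in electronic energy above the separated molecules at ωB97M-V/def2-TZVP//B3LYP-D3(BJ)/def2-SVP in the gas phase goes with the shorter N6-C3 distance at the transition state.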